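How far does the barrier of this step differ from one level of theory to the next?

Let us start with the ring of atoms in which the bonds change, and for that we need the step as drawn: `Fc1cccc([N:5]=[N+:3]=[N-:9])c1.C[CH:8]=[CH2:1]>>C[C@H:8]1[N:9]=[N:3][N:5](c2cccc(F)c2)[CH2:1]1`. At the saddle point the reacting atoms form a ring of five atoms: N5, N3, N9, C8 and C1. As drawn, from left to right, this step is a 1,3-dipolar cycloaddition of an azide to an alkene.

Read the drawing with me. N5 carries the fluorophenyl ring and is joined to N3, and N3 is joined to the end nitrogen N9. In the other molecule, C8 carries the methyl group and C1 is the methylene end. Two bonds form: N5-C1 and N9-C8. C1-C8 drops to a single bond, and so does N5-N3. The formal charges on N3 and N9 are gone in the product, which has the fluorophenyl ring on N5 and the methyl group on C8.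

The saddle point and the minima on both sides were optimised at B3LYP-D3(BJ)/def2-SVP in the gas phase. Every other level you will meet is a single point on those geometries. Two questions are open. What does going to each of the other levels do to the barrier? And how high is the barrier at each of them? The setting, unless another is named: electronic energy, B3LYP-D3(BJ)/def2-SVP, the gas phase, with a barrier measured from the separated molecules.

Begin with the first single point, where in electronic energy in the gas phase, the change from B3LYP-D3(BJ)/def2-SVP to B3LYP/6-31G(d)//B3LYP-D3(BJ)/def2-SVP raises the barrier, counted from the separated molecules, by 4.3 kcal/mol. Next, with the basis set of the geometry's own level, in electronic energy in the gas phase, the change from B3LYP-D3(BJ)/def2-SVP to B3LYP/def2-SVP//B3LYP-D3(BJ)/def2-SVP raises the barrier, counted from the separated molecules, by 6.0 kcal/mol. Now take another functional with a new basis set: in electronic energy in the gas phase, the change from B3LYP-D3(BJ)/def2-SVP to M06-2X/6-311+G(d,p)//B3LYP-D3(BJ)/def2-SVP raises the barrier, counted from the separated molecules, by 5.2 kcal/mol. With a further basis set, in electronic energy in the gas phase, the change from B3LYP-D3(BJ)/def2-SVP to M06-2X/def2-TZVP//B3LYP-D3(BJ)/def2-SVP raises the barrier, counted from the separated molecules, by 8.3 kcal/mol. Last comes one further functional on the basis set of the geometry: in electronic energy in the gas phase, the change from B3LYP-D3(BJ)/def2-SVP to PBE0-D3(BJ)/def2-SVP//B3LYP-D3(BJ)/def2-SVP moves the barrier, counted from the separated molecules, by 0.2 kcal/mol: the two values count as about the same.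

Now the barriers themselves, level by level. The barrier in electronic energy above the separated molecules in the gas phase, always with the saddle point and the minima on both sides as optimised at B3LYP-D3(BJ)/def2-SVP, comes to 13.8 kcal/mol at B3LYP-D3(BJ)/def2-SVP, 18.1 kcal/mol at B3LYP/6-31G(d), 19.8 kcal/mol at B3LYP/def2-SVP, 19.0 kcal/mol at M06-2X/6-311+G(d,p), 22.1 kcal/mol at M06-2X/def2-TZVP and 13.6 kcal/mol at PBE0-D3(BJ)/def2-SVP.

One thing remains, the two ends of the step, with the reactants and the product each taken as separate, relaxed molecules. The step comes out with a -29.5 kcal/mol reaction energy between the separate, relaxed molecules of the two sides, in electronic energy at B3LYP-D3(BJ)/def2-SVP in the gas phase, and beside it stands a -25.7 kcal/mol reaction energy between the separate, relaxed molecules of the two sides, in electronic energy at B3LYP/6-31G(d)//B3LYP-D3(BJ)/def2-SVP in the gas phase. Then come a -23.8 kcal/mol reaction energy between the separate, relaxed molecules of the two sides, in electronic energy at B3LYP/def2-SVP//B3LYP-D3(BJ)/def2-SVP in the gas phase and a -32.9 kcal/mol reaction energy between the separate, relaxed molecules of the two sides, in electronic energy at M06-2X/6-311+G(d,p)//B3LYP-D3(BJ)/def2-SVP in the gas phase. The remaining two are a -29.4 kcal/mol reaction energy between the separate, relaxed molecules of the two sides, in electronic energy at M06-2X/def2-TZVP//B3LYP-D3(BJ)/def2-SVP in the gas phase and a -37.4 kcal/mol reaction energy between the separate, relaxed molecules of the two sides, in electronic energy at PBE0-D3(BJ)/def2-SVP//B3LYP-D3(BJ)/def2-SVP in the gas phase.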